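`c1ccc(-n2nnnc2-c2cc[c:1]([Br:4])cc2)nc1.[Cu:2]<-1(<-[n]2c(cccc2)-c2cccc[n]12)[N:3]1CCCC1=O>>[Cu:2]<-1([c:1]2ccc(-c3nnnn3-c3ccccn3)cc2)([N:3]2CCCC2=O)([Br:4])<-[n]2c(cccc2)-c2cccc[n]12`

Start at the far end of the organic partner, on the pyridine ring. Its carbon beside the ring nitrogen carries a tetrazole ring, attached through a tetrazole nitrogen. The lone carbon of the tetrazole carries a benzene ring, and at the other end of that ring you reach C1, which holds Br4. Now cross to the second molecule and you arrive at Cu2. What sits on it? At the start Cu2 bears bipyridine and a deprotonated pyrrolidinone. The two pyridine rings of that ligand are joined carbon to carbon, and each ring nitrogen sits on Cu2, while N3 is the ring nitrogen beside the carbonyl. What do the marks around Cu2 tell you? Arrows in the drawing mark ligands that give both electrons of the bond. The neural network potential OrbMol v2 produced both geometries and energies.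

Which atoms move? As drawn, Cu2-C1 and Cu2-Br4 form, and C1-Br4 breaks. Look at the other side of the drawing: the benzene ring still carries its tetrazole, and the tetrazole still carries its pyridine. What do you call this step? The step is the cleavage of an aryl-halogen bond at a neutral copper complex, an oxidative addition.

Now, what does the drawing leave open? Do the two molecules begin apart? At the start the two drawn molecules lie together as a single complex. The aryl halide is not yet bound to Cu2 at the start, and its approach is part of the climb. And the spin? The complex was taken as a singlet throughout.

Follow the breaking bond first. C1-Br4 is 1.90 Å at the start, 2.30 Å at the saddle and 2.88 Å at the end. Then turn to the new bonds. Cu2-C1 goes from 2.00 Å in the transition state to 1.90 Å at the end. At the saddle point Cu2-Br4 is 2.35 Å, at the end 2.30 Å. At the transition state Cu2-N3 is 1.98 Å, at the end 1.90 Å. Take the angles last. The angle C1-Cu2-Br4 is 63° in the transition structure and 86° at the end. The angle N3-Cu2-C1 passes from 99° in the transition structure to 83° at the end.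

What does the journey cost you? OrbMol v2 was fitted to ωB97M-V/def2-TZVPD, and a small network taught at that level on like steps corrected its electronic energies. The electronic energies hold no zero-point energy. Counting starts at the first minimum, with gas-phase electronic energy. From there you face a climb of 26.5 kcal/mol to the saddle point. The barrier starts from a single conformer and arrangement of the partners, and a lower one is not ruled out. And where do you finish? Counted from the start, the final form is 22.0 kcal/mol higher. From that final form you face a barrier that comes to 4.5 kcal/mol for the way back. Copper holds one nitrogen of the chelating ligand only loosely at the end of this step.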